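The groups on and next to the reacting atoms can be read straight off the drawing: `Fc1ccccc1/[CH:8]=[CH:5]\[CH2:3][N:7]=[N+:4]=[N-:9]>>Fc1ccccc1[C@@H:8]([N:9]=[N+:4]=[N-:7])[CH:5]=[CH2:3]`. The step drawn here, read from left to right, is a [3,3]-sigmatropic shift of an allylic azide (Winstein rearrangement).

On the reactant side, the azide chain is bonded through N7 to C3, a methylene carbon, and C3 is bonded to C5. C5 is joined by a double bond to C8, drawn cis, with C3 and the aromatic ring on the same side. That ring sits directly on C8: it is a phenyl ring with fluorine on the ring carbon next to the point of attachment. Within the azide, N4 is the middle nitrogen and carries the formal plus charge, while N9 is the free end and carries the formal minus charge. On the product side, the three nitrogens are bonded to C8 through N9, and N7 is the free end with the formal minus charge. The new bond is N9-C8, and N7-C3 breaks. C3-C5 rises to a double bond, and C5-C8 drops to a single bond. In the product, C3 is a terminal methylene and C5 carries one hydrogen. C8 bears four different groups: hydrogen, the aromatic ring, the azide and the vinyl group, and it is drawn as a stereocentre of one definite configuration. The two sides are isomers.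

Reaction energies are differences between the reactant and the product, each at its lowest located minimum; one set of geometries, optimised at B3LYP-D3(BJ)/def2-SVP, serves both levels; all energies are electronic energies in the gas phase. From B3LYP-D3(BJ)/def2-SVP to ωB97M-V/def2-TZVP this step's reaction energy goes from 2.7 kcal/mol to 0.7 kcal/mol: the reaction energy shifts by -2.0 kcal/mol. Within the class, over 108 counted steps, the median shift is -1.6 kcal/mol and eight of ten fall between -2.5 kcal/mol and -0.5 kcal/mol; this step, one of those counted, lies inside that span. For a further step of this class, the estimate of the reaction energy at ωB97M-V/def2-TZVP is the value at B3LYP-D3(BJ)/def2-SVP less 1.6 kcal/mol, give or take 1.1 kcal/mol (how far that span reaches from its median); what the margin covers is the shift's spread among the counted steps, not the error of either level. Worked on this step, 2.7 kcal/mol less 1.6 kcal/mol makes 1.1 kcal/mol; the value computed at ωB97M-V/def2-TZVP is 0.7 kcal/mol, a gap of 0.4 kcal/mol, inside the margin.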